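What sits on the atoms that react? The reaction as drawn is `C/[N+:5]([O-:3])=[CH:2]/c1cccc(Cl)c1.FC(F)C[C:4]#[CH:1]>>C[N:5]1[O:3][CH:1]=[C:4](CC(F)F)[C@@H:2]1c1cccc(Cl)c1`. N5 bears a methyl group, C2 bears one hydrogen and an aryl ring with chlorine in the meta position, C4 carries the difluoroethyl group, and C1 carries one hydrogen. As drawn, from left to right, this step is a 1,3-dipolar cycloaddition of a nitrone to an alkyne. C2-C4 and O3-C1 are the two bonds that form, and C2-N5 drops to a single bond. The drawn product ring holds five atoms: N5, O3, C1, C4 and C2, with a double bond between C1 and C4.

How hard should this be? The forecaster reasoned that the orientation drawn would be the less favoured one, because the substituted end of the alkyne would meet the aryl-bearing end of the dipole. It thought the difluoroethyl group would make the alkyne somewhat electron-poor and help the nitrone donate. The forecaster expected the orientation to cost enough that the barrier should stand somewhat above that of a nitrone adding to an alkene. The forecaster reasoned that exchanging multiple bonding for two new single bonds should be downhill, and it expected an alkyne to release more than an alkene would.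

What has to be fixed before any energy means anything? Here, the level is ωB97M-V/def2-TZVP//B3LYP-D3(BJ)/def2-SVP in the gas phase, the energies are given in electronic energy and a barrier is counted from the separated molecules, unless something else is named. The calculation then arrives at a barrier that comes to 14.3 kcal/mol in electronic energy above the separated molecules at ωB97M-V/def2-TZVP//B3LYP-D3(BJ)/def2-SVP in the gas phase. The blind forecast of 19.0 kcal/mol for the barrier in electronic energy above the separated molecules at ωB97M-V/def2-TZVP//B3LYP-D3(BJ)/def2-SVP in the gas phase lies 4.7 kcal/mol over the calculated value.

Is a bare electronic energy all that a barrier can mean? Zero-point energy comes in next, with a barrier that comes to 15.4 kcal/mol in electronic energy with zero-point energy above the separated molecules at ωB97M-V/def2-TZVP//B3LYP-D3(BJ)/def2-SVP in the gas phase. The enthalpy of activation is the heat content of the saddle point minus that of the separated molecules, with vibrational and thermal energy counted in. Enthalpy brings a barrier that comes to 14.9 kcal/mol in enthalpy above the separated molecules at ωB97M-V/def2-TZVP//B3LYP-D3(BJ)/def2-SVP in the gas phase.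

What happens with free energy? The harmonic treatment yields a barrier that comes to 28.3 kcal/mol in free energy (harmonic, 1 atm) above the separated molecules at ωB97M-V/def2-TZVP//B3LYP-D3(BJ)/def2-SVP in the gas phase. Does the handling of low modes change the figure? The calculation answers with a barrier that comes to 29.6 kcal/mol in free energy (low modes after Grimme, 1 atm) above the separated molecules at ωB97M-V/def2-TZVP//B3LYP-D3(BJ)/def2-SVP in the gas phase. And the standard state? The harmonic case comes to a barrier that comes to 26.4 kcal/mol in free energy (harmonic, 1 M) above the separated molecules at ωB97M-V/def2-TZVP//B3LYP-D3(BJ)/def2-SVP in the gas phase. With both choices made, the result is a barrier that comes to 27.7 kcal/mol in free energy (low modes after Grimme, 1 M) above the separated molecules at ωB97M-V/def2-TZVP//B3LYP-D3(BJ)/def2-SVP in the gas phase.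

Does the method itself count? Keeping the structures of the saddle point and of the minima on both sides as B3LYP-D3(BJ)/def2-SVP gave them, the barrier in electronic energy above the separated molecules in the gas phase is 9.2 kcal/mol at B3LYP-D3(BJ)/def2-SVP, 18.2 kcal/mol at B3LYP/6-31G(d), 10.7 kcal/mol at M06-2X/6-31G(d), 16.2 kcal/mol at M06-2X/def2-TZVP and 14.3 kcal/mol at ωB97M-V/def2-TZVP.

Where does the step lead? The path has a reaction energy that comes to -40.7 kcal/mol in electronic energy between the minima at the two ends of the path at ωB97M-V/def2-TZVP//B3LYP-D3(BJ)/def2-SVP in the gas phase. The step has a reaction energy that comes to -47.7 kcal/mol in electronic energy between the separate, relaxed molecules of the two sides at ωB97M-V/def2-TZVP//B3LYP-D3(BJ)/def2-SVP in the gas phase. The blind forecast of -42.0 kcal/mol for the reaction energy in electronic energy between the separate, relaxed molecules of the two sides at ωB97M-V/def2-TZVP//B3LYP-D3(BJ)/def2-SVP in the gas phase lies 5.7 kcal/mol over the calculated value.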